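The bonds to make and break carry their atom labels in the drawn step: `CC[CH:9]=[C:3]=O.CC(C)C=[C:4]=[O:1]>>CC[C@H:9]1[C:3](=O)[O:1]/[C:4]1=C\C(C)C`. As drawn, from left to right, this step is a [2+2] cycloaddition of two ketenes to a 4-alkylidene beta-lactone (the diketene type). The left side holds two separate molecules. One is ethylketene, `CC[CH:9]=[C:3]=O`, in which C9 is the carbon bearing the ethyl group, joined by a double bond to the central ketene carbon C3. The other is isopropylketene, `CC(C)C=[C:4]=[O:1]`, in which the central ketene carbon C4 is joined by a double bond to the oxygen O1. The right side holds one molecule, `CC[C@H:9]1[C:3](=O)[O:1]/[C:4]1=C\C(C)C`, with a four-membered ring. Two bonds form: C9-C4 joins the ethyl-bearing carbon of one ketene to the central carbon of the other, and C3-O1 joins the central carbon of ethylketene to the oxygen of isopropylketene. As drawn, no pair of atoms comes apart: C9-C3 drops to a single bond, and C4-O1 drops to a single bond. In the product, C9 bears the ethyl group and one hydrogen, and it is a stereocentre drawn in one configuration. C3 bears the carbonyl oxygen of the lactone. C4 bears, outside the ring, a double bond to the carbon with the isopropyl group, and the drawing places that group on the same side as O1. Throughout this class two molecules become one; the level is B3LYP-D3(BJ)/def2-SVP in the gas phase, for geometries and harmonic frequencies too; the two reaction energies told here are taken between the separate, relaxed molecules of the two sides, as the product side's energy less the reactant side's. This step's reaction energy: -32.3 kcal/mol in electronic energy, -28.0 kcal/mol with zero-point energy; the correction is +4.3 kcal/mol. The correction is a change in zero-point energy, the energy that every vibration keeps even at absolute zero: one molecule made from two has more vibrations than the two had together. Over 22,029 computed steps of every class in which two molecules become one (up to 28 non-hydrogen atoms), the correction has a median of +4.5 kcal/mol, and four in five lie between +3.4 kcal/mol and +5.6 kcal/mol; so a step of no known class is estimated by its electronic reaction energy plus 4.5 kcal/mol, with 1.1 kcal/mol as the margin. That count is mostly of cycloadditions, though, and a whole class of any kind can lie outside its margin. +4.1 kcal/mol is the median correction of 134 counted steps of this one class; four in five of them lie from +3.8 kcal/mol to +4.7 kcal/mol; this step lies inside that range. The class's rule gives a further step's reaction energy with zero-point energy as its electronic reaction energy plus 4.1 kcal/mol, give or take 0.6 kcal/mol (how far that range reaches from its median); both margins are on the correction between the two kinds of energy, neither on the level's own error. Worked on this step, the rule by the count of molecules gives -27.8 kcal/mol; computed: -28.0 kcal/mol; 0.2 kcal/mol apart, inside the count's margin of 1.1 kcal/mol. The class's rule yields -32.3 kcal/mol plus 4.1 kcal/mol, that is -28.2 kcal/mol, and leaves 0.2 kcal/mol to the computed -28.0 kcal/mol: inside the class's margin of 0.6 kcal/mol; of the two rules neither lands nearer.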